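Here is today's case on the board: `C[Si](C)(C)CC[CH2:3][C:4](=O)[CH:7]=[N+:8]=[N-:2]>>C[Si](C)(C)CC[CH2:3][CH:7]=[C:4]=O.[N:8]#[N:2]`. C3-C7 has to be made. C3-C4 and C7-N8 have to be broken. Those are the three bonds to watch, and you can read them straight off the labels. Two more bonds change their order: C4-C7 rises to a double bond, and N8-N2 is drawn double on the left and triple on the right.

The step drawn here, read from left to right, is a Wolff rearrangement.

What do you have on the left? Follow the chain from the silicon, which carries three methyl groups. Two methylene groups lead to C3, itself a methylene group, and C3 is bonded to C4, the carbonyl carbon. C4 holds the oxygen and is bonded on its other side to C7. C7 carries one hydrogen and is double-bonded to N8, and N8 is double-bonded to N2. N8 bears the formal plus charge, N2 the formal minus charge.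

And on the right? C3 is now bonded to C7, C7 is double-bonded to C4, and C4 is double-bonded to its oxygen. N8 and N2 have left as a free molecule of nitrogen, `N#N`. C7 keeps its hydrogen and C4 keeps its oxygen. None of the bonds on our list touches the silicon or its three methyl groups.

So what is open? Three things. Where on the path does the transition state lie? How high is it? Do the bonds change together or one after the other?

What follows is electronic energy at B3LYP-D3(BJ)/def2-SVP in the gas phase wherever nothing else is named, with each barrier counted from the minimum at the reactant end of the path. Also, by bond order is meant the Wiberg bond order in the IAO basis, by charge the IAO charge.

Now walk along the path from the reactant end. Look at C3-C7, the bond to be made, and at C3-C4 and C7-N8, the two to be broken. At 2% of the stretch of the path in which the bonds change the electronic energy at B3LYP-D3(BJ)/def2-SVP in the gas phase is 17.5 kcal/mol above the minimum at the reactant end of the path, with C3-C7 at 2.54 Å (bond order 0.01), C3-C4 at 1.54 Å (0.96), C7-N8 at 1.51 Å (1.13).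

Go on to the top of the climb. Where does the transition state lie? The transition state comes at 37% of the stretch of the path in which the bonds change, and judged by how far the bond changes have come, the transition state is early. How high is it? The climb comes out as a 43.6 kcal/mol barrier in electronic energy above the minimum at the reactant end of the path at B3LYP-D3(BJ)/def2-SVP in the gas phase. Beside it stands a 33.6 kcal/mol barrier in electronic energy above the minimum at the reactant end of the path at ωB97M-V/def2-TZVP//B3LYP-D3(BJ)/def2-SVP in the gas phase.

Which of the changing bonds has come further at that saddle point? C7-N8 is further along than C3-C7 at the transition state, and at the transition state, C3-C4 is less advanced than C7-N8. And over the whole stretch, do the bonds change together or one after the other? Along the path the bonds change in one stage. Along the path C3-C7 lags behind C7-N8, and along the path C7-N8 changes before C3-C4.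

Now move on past the saddle point. Look at C3, the atom shared by C3-C4 and C3-C7, and look again at C7-N8. At 74% of the stretch of the path in which the bonds change the electronic energy at B3LYP-D3(BJ)/def2-SVP in the gas phase is 24.3 kcal/mol above the minimum at the reactant end of the path, with C3-C7 at 1.84 Å (bond order 0.66), C3-C4 at 1.93 Å (0.27), C7-N8 at 2.69 Å (0.01). The point at 74% of that stretch is not the path's end: its energy stands 47.2 kcal/mol above the minimum at the product end of the path. The calculation gives a -22.9 kcal/mol reaction energy in electronic energy between the minima at the two ends of the path at B3LYP-D3(BJ)/def2-SVP in the gas phase. With the geometries unchanged, a better level, ωB97M-V/def2-TZVP, gives this step a reaction energy of -33.3 kcal/mol.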